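Let us start with what stands on the board. Our first molecule is `C[N-:9][N+:1]#[C:6]c1ccc(F)cc1`: N9 carries a methyl group and a formal negative charge, N1 next to it carries the formal positive charge, and C6 at the other end of the three-atom chain bears a ring with fluorine opposite the point of attachment. Our second molecule is `C=[C:3]=[CH2:4]`, three carbons in a row with two cumulated double bonds; C3 is the middle carbon, C4 a methylene end, and the other methylene end has no label at all.

Now we draw the product, `C=[C:3]1[N:9](C)[N:1]=[C:6](c2ccc(F)cc2)[CH2:4]1`. Two bonds form: C6-C4 is a new bond, and N9-C3 is a new bond. In the same step C4-C3 drops to a single bond, and the triple bond C6-N1 becomes a double bond. The unlabelled methylene end keeps its double bond to C3 and stays outside the new five-membered ring of the product. At the saddle point the reacting atoms form a ring of five atoms: N9, N1, C6, C4 and C3.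

We locate the saddle point and the minima on both sides at B3LYP-D3(BJ)/def2-SVP; every other level is a single point on those geometries. Before any energy goes on the board, we fix our convention: unless something else is named, an energy here is an electronic energy at B3LYP-D3(BJ)/def2-SVP in the gas phase, and a barrier is counted from the separated molecules.

What do we want to know? How high is the barrier at the geometry's own level? What does each of the other two levels make of it? And what do they make of the reaction energy?

For the barriers, the calculation tells us that on the geometries optimised at B3LYP-D3(BJ)/def2-SVP, the saddle point's and those of the minima on both sides, the barrier in electronic energy above the separated molecules in the gas phase comes to 4.6 kcal/mol at B3LYP-D3(BJ)/def2-SVP, 7.2 kcal/mol at B3LYP-D3(BJ)/def2-TZVP and 7.4 kcal/mol at ωB97X-D/def2-SVP.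

Next we write down the reaction energies, in the same order of levels. At the geometry's own level we find a -85.8 kcal/mol reaction energy in electronic energy between the separate, relaxed molecules of the two sides at B3LYP-D3(BJ)/def2-SVP in the gas phase. The second entry is a -77.6 kcal/mol reaction energy in electronic energy between the separate, relaxed molecules of the two sides at B3LYP-D3(BJ)/def2-TZVP//B3LYP-D3(BJ)/def2-SVP in the gas phase. The third entry is a -94.4 kcal/mol reaction energy in electronic energy between the separate, relaxed molecules of the two sides at ωB97X-D/def2-SVP//B3LYP-D3(BJ)/def2-SVP in the gas phase.

That leaves the shifts of the barrier against the geometry's own level. In electronic energy in the gas phase, the change from B3LYP-D3(BJ)/def2-SVP to B3LYP-D3(BJ)/def2-TZVP//B3LYP-D3(BJ)/def2-SVP raises the barrier, counted from the separated molecules, by 2.6 kcal/mol. In electronic energy in the gas phase, the change from B3LYP-D3(BJ)/def2-SVP to ωB97X-D/def2-SVP//B3LYP-D3(BJ)/def2-SVP raises the barrier, counted from the separated molecules, by 2.8 kcal/mol.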